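The ring of atoms in which the bonds change is the thing to find in `C/[N:5]=[N+:3](\C)[N-:7]c1cccc(Cl)c1.FC(F)(F)[C:6]#[CH:1]>>C[N:5]1[N:3](C)[N:7](c2cccc(Cl)c2)[C:6](C(F)(F)F)=[CH:1]1`. As drawn, from left to right, this step is a 1,3-dipolar cycloaddition of an azimine to an alkyne. At the saddle point the reacting atoms form a ring of five: N5, N3 and N7 from the azimine, C6 and C1 from the alkyne.

Take the azimine first. It is an open chain of three nitrogens. N5, at one end, carries a methyl group and is double-bonded to N3. N3, in the middle, carries the second methyl group and a formal positive charge, and is single-bonded to N7. N7, at the other end, carries a formal negative charge and an aryl group: a phenyl ring with a chlorine meta to the ring carbon bonded to N7.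

The alkyne is a small molecule. C1 is its terminal carbon and carries one hydrogen. C6 is joined to C1 by the triple bond and carries the trifluoromethyl group.

Two bonds form as drawn: the new bond N5-C1 and the new bond N7-C6. The methyl-bearing end of the chain is thus joined to the carbon with the hydrogen, and the aryl-bearing end to the carbon with the trifluoromethyl group. N5-N3 drops to a single bond. C1-C6 is drawn triple in the alkyne and double in the product.

What is new in the product is a closed ring with no formal charges, its one double bond at C1-C6. N5 now has its methyl group, N3 and C1 as neighbours, and N7 has its aryl group, N3 and C6.

B3LYP-D3(BJ)/def2-SVP, gas phase, for energies, geometries and harmonic frequencies alike; in this class two molecules meet at the saddle point, and both barriers count from the separated molecules. The energy that vibrations keep at absolute zero, the zero-point energy, differs between starting point and saddle point: that difference is added. This reaction's barrier: 7.5 kcal/mol in electronic energy, 8.2 kcal/mol with zero-point energy; the correction is +0.7 kcal/mol. Over 338 counted reactions of the class: a median of +1.0 kcal/mol, +0.7 kcal/mol to +1.3 kcal/mol for four in five. A margin of 0.3 kcal/mol around the electronic barrier plus 1.0 kcal/mol took in at least four in five of these reactions: keep it for a further reaction. For this reaction the sum is 8.5 kcal/mol, the computed barrier 8.2 kcal/mol: a gap of 0.3 kcal/mol, inside the margin.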